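A: Start from `C/[N:9]=[N:4]/[C:2](N)=[CH2:6]`. C2 carries an amino group and the terminal methylene C6, and it is bonded to N4. N4 is doubly bonded to N9, and N9 bears a methyl group.

B: So the four atoms C6, C2, N4 and N9 make one chain of alternating double and single bonds. What happens at its ends?

A: The ends join. C6-N9 forms, and the product is `C[N:9]1[N:4]=[C:2](N)[CH2:6]1`. In the drawing C2-C6 drops to a single bond, C2-N4 rises to a double bond, and N4-N9 drops to a single bond.

B: The amino group stays on C2 and the methyl group stays on N9. And the saddle point?

A: There the reacting atoms form a ring of four atoms. The saddle point and the minima on both sides of it were optimised at B3LYP-D3(BJ)/def2-SVP. The other levels are single points on those structures.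

B: Then my questions are these. How high is the climb at the level of the geometries? What do the other levels give for the same climb? How does the product minimum lie against the reactant minimum?

A: A convention comes before any energy: barriers are counted from the minimum at the reactant end of the path; unless something else is named they are given in electronic energy, in the gas phase, at B3LYP-D3(BJ)/def2-SVP.

B: Good. The barriers, then.

A: For the ring closure, keeping the structures of the saddle point and of the minima on both sides as B3LYP-D3(BJ)/def2-SVP gave them, the barrier in electronic energy above the minimum at the reactant end of the path in the gas phase is 36.5 kcal/mol at B3LYP-D3(BJ)/def2-SVP, 39.4 kcal/mol at M06-2X/def2-TZVP and 37.9 kcal/mol at ωB97M-V/def2-TZVP.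

B: Now the two ends of the path.

A: The level of the geometries yields a reaction energy in electronic energy between the minima at the two ends of the path at B3LYP-D3(BJ)/def2-SVP in the gas phase that comes to 4.9 kcal/mol. Next comes a reaction energy in electronic energy between the minima at the two ends of the path at M06-2X/def2-TZVP//B3LYP-D3(BJ)/def2-SVP in the gas phase that comes to 3.0 kcal/mol. The third value is a reaction energy in electronic energy between the minima at the two ends of the path at ωB97M-V/def2-TZVP//B3LYP-D3(BJ)/def2-SVP in the gas phase that comes to 2.2 kcal/mol.

B: Back to the barrier. How does it shift against the level of the geometries, in the same order of levels?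

A: For the ring closure, in electronic energy in the gas phase, the change from B3LYP-D3(BJ)/def2-SVP to M06-2X/def2-TZVP//B3LYP-D3(BJ)/def2-SVP raises the barrier, counted from the minimum at the reactant end of the path, by 2.9 kcal/mol.

B: And the remaining level?

A: Here, in electronic energy in the gas phase, the change from B3LYP-D3(BJ)/def2-SVP to ωB97M-V/def2-TZVP//B3LYP-D3(BJ)/def2-SVP raises the barrier, counted from the minimum at the reactant end of the path, by 1.4 kcal/mol.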